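`C[C:3](=O)/[C:1](O)=[C:7](/C)[O:9]O`

Look at the ring in which the bonds change: at the saddle point the reacting atoms C1, C3, O9 and C7 form a ring of four atoms. Let us see where those atoms sit in the starting molecule, `C[C:3](=O)/[C:1](O)=[C:7](/C)[O:9]O`. C1 carries a hydroxyl group and the acetyl carbon C3, and it is joined by a double bond to C7. C7 carries a methyl group and the hydroperoxy group, attached through O9.

What has to happen? Read the products: `C[C:7]#[C:1]O` and `C[C:3](=O)[O:9]O`. The acetyl carbon ends up on the peroxy oxygen, so C3-O9 forms. The acetyl group leaves its old neighbour, so C1-C3 breaks. The hydroperoxy group leaves its carbon, so C3 and O9 depart as one molecule while C7-O9 breaks. What remains of the alkene has only two substituents, a methyl group and a hydroxyl group, and it is drawn with a triple bond between its two carbons. One molecule becomes two.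

You now have the step. The questions that the drawing leaves open are these: how high is the barrier of such an exchange, and how does that number depend on the level at which the energy is evaluated?

A word on conventions before any energy: the level is B3LYP-D3(BJ)/def2-SVP in the gas phase and the energies are given in electronic energy, unless something else is named; a barrier is counted from the minimum at the reactant end of the path. The saddle point and the minima on both sides were optimised there; each other level is a single point on those structures.

How high is the climb, then? Here is the answer for the three levels side by side: keeping the structures of the saddle point and of the minima on both sides as B3LYP-D3(BJ)/def2-SVP gave them, the barrier in electronic energy above the minimum at the reactant end of the path in the gas phase is 73.8 kcal/mol at B3LYP-D3(BJ)/def2-SVP, 74.2 kcal/mol at B3LYP/def2-SVP and 74.8 kcal/mol at M06-2X/def2-TZVP.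

And what about the two ends of the path? At the level of the geometries the calculation finds a 25.8 kcal/mol reaction energy in electronic energy between the minima at the two ends of the path at B3LYP-D3(BJ)/def2-SVP in the gas phase. With the dispersion term left out you get a 24.6 kcal/mol reaction energy in electronic energy between the minima at the two ends of the path at B3LYP/def2-SVP//B3LYP-D3(BJ)/def2-SVP in the gas phase. The third level yields a 19.7 kcal/mol reaction energy in electronic energy between the minima at the two ends of the path at M06-2X/def2-TZVP//B3LYP-D3(BJ)/def2-SVP in the gas phase.

Now the shifts of the barrier, in the same order of levels. For the nearest relative of the geometry's own level, set against B3LYP-D3(BJ)/def2-SVP, B3LYP/def2-SVP//B3LYP-D3(BJ)/def2-SVP moves the barrier, counted from the minimum at the reactant end of the path, by 0.4 kcal/mol, which counts as about the same, both in electronic energy in the gas phase. For the remaining level, set against B3LYP-D3(BJ)/def2-SVP, M06-2X/def2-TZVP//B3LYP-D3(BJ)/def2-SVP moves the barrier, counted from the minimum at the reactant end of the path, by 1.0 kcal/mol, which counts as about the same, both in electronic energy in the gas phase.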